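Start with what the forecaster could see, and what it could not. It had the two structures, the bonds that change, the level, the medium and the question. It had no number from the calculation. You get the same view of the step: `CO[B:5](OC)[C@@H:2]1[CH:1]=[CH:6][CH:3]=[C:7]1C>>CO[B:5](OC)[C@H:1]1[CH:2]=[C:7](C)[CH:3]=[CH:6]1`. As drawn, from left to right, this step is a [1,5]-sigmatropic shift of a boryl group around a cyclopentadiene ring.

What can you read off the drawing? The reactant holds a five-membered carbon ring. B5 carries two methoxy groups and stands on C2, the saturated ring carbon. C2 has C1 and C7 as neighbours, and C7 bears the methyl group. In the reactant the ring double bonds are C1-C6 and C3-C7. In the product B5 stands on C1, and the double bonds are C2-C7 and C6-C3. So B5-C2 breaks, B5-C1 forms, C1-C6 and C3-C7 each drop to a single bond, and C2-C7 and C6-C3 each rise to a double bond.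

How do you get from that drawing to a barrier? The forecaster reasoned that the empty p orbital on B5 would accept electron density from the diene, while the departing bond pair would flow into the ring. It pictured boron bridging C1 and C2 with two partial bonds. What should the two methoxy groups do? They should donate lone-pair density into that p orbital and blunt the Lewis acidity of B5. The barrier should then stand noticeably above that of an unsubstituted dialkylboryl group, yet it should stay below what a carbon-centred shift would need. Both partial bonds should be stretched well beyond a normal carbon-boron single bond, and the breaking B5-C2 bond should be slightly shorter than the forming B5-C1 bond. The forecaster expected a small driving force and a nearly symmetric bridge. From that pair the forecaster concluded that the transition state would lie central.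

Now to the calculation. How high is the climb? The setting, unless another is named: free energy (low modes after Grimme, 1 atm), B3LYP-D3(BJ)/def2-TZVP//B3LYP-D3(BJ)/def2-SVP, the gas phase, with a barrier measured from the reactant at its lowest located minimum. The step as a whole has a reaction energy of 0.1 kcal/mol between the reactant and the product, each at its lowest located minimum, in free energy (low modes after Grimme, 1 atm) at B3LYP-D3(BJ)/def2-TZVP//B3LYP-D3(BJ)/def2-SVP in the gas phase. The climb comes out as a barrier that comes to 16.1 kcal/mol above the reactant at its lowest located minimum, in free energy (low modes after Grimme, 1 atm) at B3LYP-D3(BJ)/def2-TZVP//B3LYP-D3(BJ)/def2-SVP in the gas phase. The blind forecast of 20.0 kcal/mol for the barrier in free energy (low modes after Grimme, 1 atm) above the reactant at its lowest located minimum at B3LYP-D3(BJ)/def2-TZVP//B3LYP-D3(BJ)/def2-SVP in the gas phase turned out 3.9 kcal/mol too high.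

What stands at the top of that climb? The calculation locates a saddle point with a single imaginary frequency of 401i cm-1. Of the stretching of the two forming and breaking bonds in the imaginary mode, B5-C1 makes up 47%. Along the path the bonds change in one stage.

Take the bond that goes. The path opens with a B5-C2 distance of 1.60 Å at the reactant end of the path, and the transition state has a B5-C2 distance of 1.80 Å at the transition state. The forecast of 1.96 Å for B5-C2 turned out 0.16 Å too long.

Now the bond that arrives. The path ends with a B5-C1 distance of 1.60 Å at the product end of the path, and the transition state has a B5-C1 distance of 1.78 Å at the transition state. The forecast of 2.02 Å for B5-C1 turned out 0.24 Å too long.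

One convention comes in here: charges are IAO charges and bond orders are Wiberg bond orders in the IAO basis, at B3LYP-D3(BJ)/def2-SVP. What about the charges? For boron, the calculation has 0.50 e on B5 at the reactant end of the path and 0.50 e on B5 at the transition state. The two ring carbons start from -0.27 e on C2 at the reactant end of the path and -0.16 e on C1. Next to these stand -0.22 e on C2 at the transition state and -0.22 e on C1.

And the ring bonds? One pair shows a C2-C7 bond order of 1.30 and a C6-C3 bond order of 1.48. The other pair shows a C1-C6 bond order of 1.29 and a C3-C7 bond order of 1.40.

How far have the two bonds to boron come? The transition state carries a B5-C1 bond order of 0.52 and a B5-C2 bond order of 0.48. B5-C1 has covered 57% of the way to its product bond order, and B5-C2 has covered 49% of the way to its product bond order. On average the two forming and breaking bonds stand at 53% of their change in bond order. The blind forecast that the transition state would be central holds: the saddle point is central.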